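I begin with the drawn structures: `CN(c1ccc2c(c1)OC(N)=C([C@@H]2c1c([nH]c(=O)n(c1)[C@@H]1O[C@H](CO)[C@@H:9](C1)O)=O)C#N)C.[N:6]1([O:7])C(c2c(cccc2)C1=O)=O>>O=c1c([C@@H]2c3ccc(N(C)C)cc3OC(N)=C2C#N)cn([C@@H]2O[C@H](CO)[C:9](O)C2)c(=O)[nH]1.O=C1[N:6](C(c2ccccc21)=O)[OH:7]`. On the left, C9 is a ring carbon of a five-membered ring that holds one oxygen. C9 bears a hydroxyl group and H9. One neighbour of C9 is a methylene carbon, and the other carries the hydroxymethyl group. The rest of the substrate has a dimethylamino group, a cyano group and an amino group, and none of these changes. In the phthalimide oxyl, N6 sits between two carbonyl groups in a five-membered ring. O7 hangs on N6 and has no hydrogen. On the right, C9 has lost H9 and O7 carries it. So C9-H9 breaks and H9-O7 forms. The drawing shows a hydrogen atom transfer to the phthalimide N-oxyl radical.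

What would I say from the drawing alone? The forecaster was given the structures, the bonds that change, the method and what was asked, and no number. The forecaster reasoned that the hydroxyl lone pairs would weaken the carbon-hydrogen bond at C9. It thought that bond should stay fairly strong on a five-membered ring with no conjugation beyond the hydroxyl group. The forecaster reasoned that the electrophilic oxyl radical should be well matched to this bond, which should lower the barrier somewhat. It assumed the two partners would begin bound to each other. It expected some of that binding to be lost at the transition state, and that loss should add to the barrier. The forecaster pictured H9 just past the midpoint at the saddle point. It reasoned that the bond to O7 should be the shorter of the two. It thought oxygen-hydrogen bonds would be inherently shorter than carbon-hydrogen bonds.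

Now to energies. The scale is gas-phase electronic energy, from the complex of both partners. Both geometries and energies were taken from OrbMol v2, which is a neural network potential. The potential was trained to match ωB97M-V/def2-TZVPD. The electronic energies were corrected by a small network trained on similar steps at the potential's target DFT level. The calculation puts this step at a 24.5 kcal/mol barrier. The blind guess of 14.0 kcal/mol for the barrier came out 10.5 kcal/mol too low. I note a 12.9 kcal/mol reaction energy, from the first minimum to the last, the products lying together as one complex as well. The start is one located arrangement of the partners, in one conformer, which need not be the lowest.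

Next I want the geometry, and I take the oxyl unit. Three structures show it, with N6-O7 at 1.25 Å at the reactant end of the path, N6-O7 measuring 1.32 Å at the transition state and N6-O7 measuring 1.37 Å in the path's last minimum. Now the carbon that gives up H9. I read C9-H9 measuring 1.09 Å in the path's first minimum and C9-H9 measuring 1.28 Å in the transition structure. The guess of 1.30 Å for C9-H9 lay 0.02 Å too long. That leaves oxygen. The optimised structures have an H9-O7 separation of 0.98 Å in the path's last minimum and H9-O7 measuring 1.26 Å at the saddle point. The forecast of 1.22 Å for H9-O7 lay 0.04 Å too short. Zero-point energy is not part of the electronic energies, and a hydrogen moves in this step. A hydrogen bond that is not drawn joins a hydroxyl hydrogen that stays on its atom to a carbonyl oxygen (two bonds from N6) at the transition state and at the end.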